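`CC(C)(C)[CH:1]=[C:7]=O.FC(F)(F)C=[C:9]=[O:6]`

A tert-butyl group sits on C1 and a trifluoromethyl group on the carbon next to C9 in this pair of ketenes: `CC(C)(C)[CH:1]=[C:7]=O.FC(F)(F)C=[C:9]=[O:6]>>CC(C)(C)[C@H:1]1[C:7](=O)[O:6]/[C:9]1=C/C(F)(F)F`. As drawn, from left to right, this step is a [2+2] cycloaddition of two ketenes to a 4-alkylidene beta-lactone (the diketene type). The left-hand molecule, `CC(C)(C)[CH:1]=[C:7]=O`, has one substituent on its ketene unit: C1 carries the tert-butyl group and one hydrogen and is double-bonded to C7, and C7 is double-bonded to its own oxygen. The right-hand molecule, `[O:6]=[C:9]=CC(F)(F)F`, is the second ketene: its end carbon carries the trifluoromethyl group and one hydrogen and is double-bonded to C9, and C9 is double-bonded to O6. C7 and C9 are each the middle carbon of a ketene, with two double bonds and no hydrogen. Of the four labelled atoms, C1 and C7 come from the tert-butyl ketene, while C9 and O6 come from the trifluoromethyl ketene. The pairing runs crosswise: the end carbon C1 of one molecule meets the middle carbon C9 of the other, and the middle carbon C7 meets the oxygen O6. C1-C9 forms and C7-O6 forms. C1-C7 drops to a single bond, and C9-O6 drops to a single bond. The double bond from C9 to the carbon bearing the trifluoromethyl group is drawn on both sides of the arrow, as is the double bond from C7 to its oxygen. What is new in `CC(C)(C)[C@H:1]1[C:7](=O)[O:6]/[C:9]1=C/C(F)(F)F` is a four-membered ring of C1, C7, O6 and C9. C1 is now a drawn stereocentre, bearing the tert-butyl group and its hydrogen, and C9 now bears its double bond outside the ring. Gas phase, electronic energies, barriers from the separated molecules; the geometries come from B3LYP-D3(BJ)/def2-SVP. The barrier of this step: 8.7 kcal/mol at B3LYP-D3(BJ)/def2-SVP; 13.1 kcal/mol at B3LYP-D3(BJ)/def2-TZVP; the move, +4.4 kcal/mol. In its class, 266 steps computed alike, the same change comes to +2.5 kcal/mol in the median and to between +1.2 kcal/mol and +3.4 kcal/mol in eight of ten: this step lies over the upper end of that span. What to allow for on a next step of this class computed alike: 1.3 kcal/mol around the barrier at B3LYP-D3(BJ)/def2-SVP with the class's median added, as in eight of ten or more of these steps. This step's own sum, 11.2 kcal/mol, misses its barrier at B3LYP-D3(BJ)/def2-TZVP by 1.9 kcal/mol: more than the allowance.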